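The forecaster saw the structures and the bonds that change, and it saw no number from the calculation. The step as drawn is `[NH2+:2]([C@@:9]([O-:11])(OC(C)(C)C)Oc1ccccc1)[C@@H](CNC(=O)/C=C/C(=O)OC)C(N[C@H](C(=O)O)C(C)C)=O.[nH:10]1cccc[c:4]1=[O:3]>>O([C@:9]([NH:2][C@@H](CNC(/C=C/C(OC)=O)=O)C(=O)N[C@H](C(O)=O)C(C)C)([OH:11])OC(C)(C)C)c1ccccc1.[OH:3][c:4]1cccc[n:10]1`. The drawing shows a proton relay by way of 2-pyridone which converts a zwitterionic tetrahedral adduct into the neutral form.

Look at the left side first. N2 carries two hydrogens, one of them H2, and a positive charge, and O11 on C9 carries a negative charge. C9 also bears a phenoxy group and a tert-butoxy group. In the pyridone, H10 sits on the ring nitrogen N10 and O3 is the carbonyl oxygen on C4. Two bonds form, O11-H10 and H2-O3, and two break, N2-H2 and N10-H10. In the products N2 is a neutral nitrogen, O11 is a hydroxyl oxygen on C9, and the ring is a hydroxypyridine.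

The forecaster reasoned that the two charges would find little stabilization in the gas phase. It expected their neutralization to be strongly downhill. The forecaster pictured the pyridone as a two-way shuttle that would hand H10 to O11 while its O3 picked up H2 from N2. The forecaster judged the alkoxide oxygen a far stronger base than the ring nitrogen anion that would form. H10 should therefore move easily. The barrier should then come mainly from the motion of H2 from N2 to O3. The forecaster assumed that the heavy atoms would need little reorganization. It concluded that the barrier should be low. A strongly downhill step should also have a transition state early with respect to H2. The forecaster expected N2-H2 to be stretched only moderately at the saddle point, and it expected H2-O3 to remain longer.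

Both energies and geometries rest on OrbMol v2 (a neural network potential). The zero is the reactant-side minimum, with gas-phase electronic energy; in that minimum the molecules lie together as a single complex.

Now the hurdle itself, where the calculation yields a 4.6 kcal/mol barrier. The blind forecast of 3.0 kcal/mol for the barrier lies 1.6 kcal/mol under the calculated value. For the step overall, the balance is a reaction energy that comes to -4.2 kcal/mol between the two end minima, where the products lie together as one complex. The barrier is counted from a single conformer and arrangement of the partners, and a lower one may exist.

Now H10, the proton that leaves the ring nitrogen. The computed structures have N10-H10 of length 1.05 Å at the reactant end of the path and N10-H10 at 1.34 Å at the saddle. On the oxygen side they have O11-H10 of length 1.15 Å in the transition structure and O11-H10 at 1.00 Å at the end of the path. Bond orders are Wiberg's, taken from GFN2-xTB. The same pair of bonds carries a bond order of 0.37 for N10-H10 at the saddle and a bond order of 0.50 for O11-H10. The carbon-oxygen bonds at the two receiving oxygens, O11 and O3, carry a bond order of 1.14 for C9-O11 and a bond order of 1.32 for O3-C4.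

For the proton on N2, the optimised geometries show N2-H2 at 1.05 Å at the reactant end of the path and N2-H2 at 1.12 Å at the saddle point. The forecast of 1.19 Å for N2-H2 is 0.07 Å longer than the calculated value. N2-H2 at the saddle, 1.12 Å, is shorter than N10-H10, 1.34 Å. Bond orders for the H2 pair are a bond order of 0.67 for N2-H2 in the transition structure and a bond order of 0.22 for H2-O3. That leaves O3, where the calculation returns H2-O3 measuring 0.99 Å at the product end of the path against H2-O3 at 1.45 Å at the saddle. The forecast of 1.35 Å for H2-O3 is 0.10 Å shorter than the calculated value. The potential mimics ωB97M-V with def2-TZVPD. To match DFT on steps of this kind, the energy of the saddle point was lowered by three tenths of a kcal/mol. Electronic energies contain no zero-point energy, while a hydrogen moves in this step. A hydrogen bond that is not drawn joins a hydrogen on nitrogen of the substrate to O3 at the start and at the transition state.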